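`[CH2:2]=[N+:7]=[N-:3].C1CC[C:1](C2OCCO2)=[CH:5]C1`

Two bonds have to be made on this board, C2-C5 and N3-C1, in the reaction `[CH2:2]=[N+:7]=[N-:3].C1CC[C:1](C2OCCO2)=[CH:5]C1>>C1CC[C@:1]2(C3OCCO3)[N:3]=[N:7][CH2:2][C@@H:5]2C1`. No bond breaks outright. C2-N7 drops to a single bond, and C5-C1 drops to a single bond. Let us read the left side atom by atom. In the diazo compound `[CH2:2]=[N+:7]=[N-:3]`, C2 is the methylene end, N7 is the central nitrogen with the formal positive charge, and N3 is the terminal nitrogen with the formal negative charge. In the alkene `[CH:5]1=[C:1](C2OCCO2)CCCC1`, C1 and C5 are the two doubly bonded carbons of a six-membered ring. C5 carries one hydrogen, and C1 carries a second ring of five atoms that holds two oxygen atoms. Now the right side. The new ring holds C1, N3, N7, C2 and C5, which makes five atoms. C1 and C5 are the two atoms it shares with the six-membered ring, and the formal charges on N7 and N3 are gone from the drawing.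

The step drawn here, read from left to right, is a 1,3-dipolar cycloaddition of a diazo compound to an alkene.

We fix our terms for the walk along the path: here the level is B3LYP-D3(BJ)/def2-SVP in the gas phase, energies are told in electronic energy and a barrier is measured from the complex of the two partners, save where something else is named. By bond order is meant the Wiberg bond order in the IAO basis, by charge the IAO charge.

Let us keep our eyes on two pairs of atoms, C2 with C5 and N3 with C1. 3% of the way along the stretch of the path in which the bonds change, the electronic energy at B3LYP-D3(BJ)/def2-SVP in the gas phase lies 12.3 kcal/mol above the complex of the two partners; C2-C5 measures 2.62 Å (bond order 0.07), N3-C1 measures 2.60 Å (0.05).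

Where, as C2 meets C5 and N3 meets C1, does the transition state lie? The transition state is reached at 36% of the stretch of the path in which the bonds change.

How high is the saddle point that holds C2, C5, N3 and C1? The calculation gives a barrier of 21.4 kcal/mol at B3LYP-D3(BJ)/def2-SVP in the gas phase, in electronic energy, above the complex of the two partners. Beside it stands a barrier of 22.8 kcal/mol at ωB97M-V/def2-TZVP//B3LYP-D3(BJ)/def2-SVP in the gas phase, in electronic energy, above the complex of the two partners.

By bond order, how far have C2-C5 and N3-C1 come at that saddle point? The two forming bonds have made 33% of their change in bond order at the transition state, on average: by that measure (under 40% early, over 60% late) it is early; where it lies on the way, in per cent of the stretch, is another measure.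

For C2-C5 and N3-C1 we can also state the shape of the whole change: along the path the bonds change in one stage.

Then we look again at the pairs C2 with C5 and N3 with C1. 73% of the way along the stretch of the path in which the bonds change, the electronic energy at B3LYP-D3(BJ)/def2-SVP in the gas phase lies 0.2 kcal/mol above the complex of the two partners; C2-C5 measures 1.74 Å (bond order 0.88), N3-C1 measures 1.98 Å (0.67). The path goes on beyond the point at 73% of that stretch: the energy there is still 26.7 kcal/mol above the minimum at the product end of the path. The calculation finds a -26.5 kcal/mol reaction energy at B3LYP-D3(BJ)/def2-SVP in the gas phase, in electronic energy, between the minima at the two ends of the path. This step's reaction energy is better taken from ωB97M-V/def2-TZVP, which on the same geometries gives -34.2 kcal/mol.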